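`C[S@:5](=[O:1])[CH2:8]/[CH:7]=[CH:6]/c1ccccn1>>C[S:5][O:1][C@H:6](c1ccccn1)[CH:7]=[CH2:8]`

`C[S@:5](=[O:1])[CH2:8]/[CH:7]=[CH:6]/c1cc(F)cc(F)c1>>C[S:5][O:1][C@H:6](c1cc(F)cc(F)c1)[CH:7]=[CH2:8]`

Taken from left to right as drawn, each of the two reactions is a [2,3]-sigmatropic rearrangement of an allylic sulfoxide or selenoxide (the Mislow-Evans type).

The one change between the two structures is the group on C6: the 2-pyridyl member has a 2-pyridyl ring there, and the 3,5-difluorophenyl member has a 3,5-difluorophenyl ring. In the 2-pyridyl ring the nitrogen stands next to the ring carbon bonded to C6; in the 3,5-difluorophenyl ring the two fluorines stand on the two meta positions. On the left-hand side of each reaction stands an allylic sulfoxide: S5 holds a methyl group, a double bond to O1 and a single bond to C8, and the chain runs from C8 through C7 to C6, with its double bond between C7 and C6. On the right-hand side S5 keeps its methyl group and is joined through O1 to C6, and C7 and C8 form a vinyl group on C6. C6-O1 is the new bond of the right-hand side, and C8-S5 is gone. C6-C7 drops to a single bond, C7-C8 rises to a double bond, and S5-O1 drops to a single bond. On both sides the changed group sits directly on C6, one of the atoms whose bonds change. C8 and S5 lie further off from it.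

One definition serves both members: right-hand side less left-hand side, taken between the reactant and the product, each at its lowest located minimum; only the level changes; the reaction energies stay electronic and in the gas phase; the same structures, those optimised at B3LYP-D3(BJ)/def2-SVP, are used at both levels; lower means further towards the negative; at 1.0 kcal/mol or less apart, two reaction energies are too close to call.

At M06-2X/def2-TZVP the reaction energy of the 2-pyridyl member is 2.9 kcal/mol and that of the 3,5-difluorophenyl member 1.8 kcal/mol; the difference comes to 1.1 kcal/mol, and the lower value belongs to the 3,5-difluorophenyl member.

The 2-pyridyl member's reaction energy at ωB97M-V/def2-TZVP amounts to 3.8 kcal/mol, the 3,5-difluorophenyl member's to 2.8 kcal/mol: too close to call, the difference being 1.0 kcal/mol.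

Run the 3,5-difluorophenyl member's reaction forwards and the 2-pyridyl member's backwards, on paper: the energy of that exchange is the 3,5-difluorophenyl member's reaction energy less the 2-pyridyl member's.

As the level changes, the 2-pyridyl member's reaction energy shifts by +0.9 kcal/mol, the 3,5-difluorophenyl member's by +1.0 kcal/mol; the difference between the two changes by 0.1 kcal/mol, from -1.1 kcal/mol to -1.0 kcal/mol.

From 130 reactions of this class 155 pairs were formed and counted: the median sizes are 1.7 kcal/mol for the shift of a reaction energy and 0.3 kcal/mol for the change of a difference; in eight pairs out of ten the change stays at 0.5 kcal/mol or less; of 96 pairs with a lower member at M06-2X/def2-TZVP, that member is still the lower at ωB97M-V/def2-TZVP in 83, the other one in none, and the call is too close in 13; the pairs counted for the class include this pair.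

Given a further pair from this class, no correction is applied: the difference at M06-2X/def2-TZVP is taken over at ωB97M-V/def2-TZVP, and eight times out of ten that misses by 0.5 kcal/mol or less; of the 96 ranked pairs the ranking survives in 83; for a single reaction energy the median shift is 1.7 kcal/mol: at least twice a difference's 0.3 kcal/mol; the accuracy of either level is not what these counts test.

Carried over unchanged, this pair's difference would be off by 0.1 kcal/mol, within the 0.5 kcal/mol allowed; the ranking that can be given at M06-2X/def2-TZVP, with the 3,5-difluorophenyl member lower, is too close to call at ωB97M-V/def2-TZVP.

How often such an estimate holds was counted on some computed cases of the class; for further cases it may hold less often.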